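Notes to self on the ring closure between `CC(=O)[C:3]#[N+:8][O-:2]` and `CS[C:7]#[C:9]C`, giving `CS[c:7]1[c:3](C(C)=O)[n:8][o:2][c:9]1C`.

Bonds to make: C3-C7 forms and O2-C9 forms. None of the drawn bonds is cut outright. What the drawings do show is a loss of multiplicity inside each partner. In the oxide partner, C3 is drawn with a triple bond to N8, and N8 carries the formal positive charge next to the negative O2. In the alkyne partner, C7 is drawn with a triple bond to C9. In the product all five labelled atoms sit in one five-membered ring, running O2, N8, C3, C7, C9 and back to O2.

Who carries what, read from the labels. C3 holds the acetyl group. C7 holds the methylthio group. C9 holds a methyl group. So in the product the acetyl carbon and the sulfur-bearing carbon are neighbours, and the ring oxygen is attached to the methyl-bearing carbon.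

At the saddle point the reacting atoms form a ring of five atoms.

Questions I want answered as I walk the path. How high is the barrier? Where on the path does the transition state lie? Is there any stop on the way, or does the ring close in a single pass? At which point does each of the two new bonds reach the midpoint of its change?

Conventions, stated once so I do not mix things up later: barriers are counted from the complex of the two partners; unless something else is named they are given in electronic energy, in the gas phase, at B3LYP-D3(BJ)/def2-SVP; and bond orders are Wiberg bond orders in the IAO basis.

Start at the reactant end and look at the two gaps that have to close, carbon to carbon and oxygen to carbon: at 1% of the stretch of the path in which the bonds change the electronic energy at B3LYP-D3(BJ)/def2-SVP in the gas phase is 16.4 kcal/mol above the complex of the two partners, with C3-C7 at 2.56 Å (bond order 0.07), O2-C9 at 2.61 Å (0.05).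

Next thing to locate is the top. For this system the transition state lies at 21% of the stretch of the path in which the bonds change, and judged by how far the bond changes have come, the transition state is early. The climb itself comes out as a 19.6 kcal/mol barrier in electronic energy above the complex of the two partners at B3LYP-D3(BJ)/def2-SVP in the gas phase. A single-point check on the same geometry yields a 20.8 kcal/mol barrier in electronic energy above the complex of the two partners at ωB97M-V/def2-TZVP//B3LYP-D3(BJ)/def2-SVP in the gas phase.

Does anything interrupt the way to the product? In the calculation the path runs in one stage.

Now the midpoints of the two new bonds, each taken by itself. For the carbon-carbon contact, C3-C7 reaches half of its change at 44% of the stretch of the path in which the bonds change. For the oxygen-carbon contact, O2-C9 reaches half of its change at 59% of that stretch.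

Last stop is close to the product end. What to look at there is whether the two contacts now have the lengths and bond orders of ordinary ring bonds, and where the energy stands relative to the starting complex: at 96% of the stretch of the path in which the bonds change the electronic energy at B3LYP-D3(BJ)/def2-SVP in the gas phase is 55.8 kcal/mol below the complex of the two partners, with C3-C7 at 1.51 Å (bond order 1.14), O2-C9 at 1.47 Å (1.01).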